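On seeing `Br[C:5]([CH:4]=[CH2:2])=[CH2:3].CCC(=O)[C:1](C)=[CH2:8]>>CCC(=O)[C@:1]1(C)[CH2:2][CH:4]=[C:5](Br)[CH2:3][CH2:8]1`, the forecaster thought that the ketone group on C1 would draw electrons out of the alkene and make it a good partner for the diene. The step drawn here, read from left to right, is a Diels-Alder reaction. Partner A is `[CH2:2]=[CH:4][C:5](=[CH2:3])Br`, which bears C2, C3, C4 and C5, and partner B is `[CH2:8]=[C:1](C)C(=O)CC`, which bears C1 and C8.

Partner A carries the bromine on the inner carbon C5, with C4 as the other inner carbon and C2 and C3 as its two methylene ends. Partner B is an alkene whose C1 bears a methyl group and the propanoyl group, while C8 is a methylene end. Read off the drawing, two bonds form, C2-C1 and C3-C8, and they close a six-membered ring. C2 meets the substituted carbon C1, and C3 meets the methylene end C8. C4-C5 rises to a double bond, while C2-C4, C5-C3 and C1-C8 each drop to a single bond. The bromine stays on C5, and C1 gains a fourth carbon neighbour.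

The forecaster reasoned that the bromine on C5 would polarize the diene and leave C3 as its more nucleophilic end. It reasoned that C8 would be the more electrophilic end of the alkene. The forecaster concluded that the two ends of the alkene were different enough to make the two new bonds unequal at the transition state. C3-C8 should be the shorter one, since it would join a diene terminus to the unsubstituted alkene carbon. C2-C1 should be the longer one, since it would have to reach a carbon bearing both a methyl and an acyl group. The forecaster judged that the methyl group on C1 would work against the ketone and would also raise the barrier. The forecaster concluded with one figure for the barrier above the separated molecules. The forecaster inferred that a strongly exothermic step with one bond still long would pass through an early transition state.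

The calculation now takes these questions one at a time. Here the level is M06-2X/def2-TZVP//B3LYP-D3(BJ)/def2-SVP in the gas phase, energies are told in electronic energy and a barrier is measured from the separated molecules, save where something else is named. The saddle point has a single imaginary frequency of 461i cm-1, and the path has a single stage. Its reacting atoms form a ring of six atoms, in the exo form and with the carbonyl group on C1 s-cis. Across the whole step the calculation has a -44.3 kcal/mol reaction energy at M06-2X/def2-TZVP//B3LYP-D3(BJ)/def2-SVP in the gas phase, in electronic energy, between the separate, relaxed molecules of the two sides.

The climb to the saddle point comes next. A first figure for it is a 10.8 kcal/mol barrier at B3LYP-D3(BJ)/def2-SVP in the gas phase, in electronic energy, above the separated molecules. The figure that the comparison rests on is a 17.3 kcal/mol barrier at M06-2X/def2-TZVP//B3LYP-D3(BJ)/def2-SVP in the gas phase, in electronic energy, above the separated molecules. The blind forecast of 20.0 kcal/mol for the barrier in electronic energy above the separated molecules at M06-2X/def2-TZVP//B3LYP-D3(BJ)/def2-SVP in the gas phase came out 2.7 kcal/mol too high.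

How is the cost shared between the two molecules? Their saddle-point shapes come at a price, with 17.0 kcal/mol of electronic energy to distort partner A into its transition-state shape at B3LYP-D3(BJ)/def2-SVP in the gas phase. Beside that stands 11.8 kcal/mol of electronic energy to distort partner B into its transition-state shape at B3LYP-D3(BJ)/def2-SVP in the gas phase. Against this distortion the two partners have an electronic interaction energy of -17.9 kcal/mol between the two distorted partners at the transition state at B3LYP-D3(BJ)/def2-SVP in the gas phase.

The geometry of the saddle point is the next question. The optimised structure has a C3-C8 distance of 2.06 Å at the transition state. The forecast of 2.10 Å for C3-C8 came out 0.04 Å too long, which counts as a hit. Its companion bond comes with a C2-C1 distance of 2.57 Å. The forecast of 2.55 Å for C2-C1 came out 0.02 Å too short, which counts as a hit. For scale, the product has a C3-C8 distance of 1.53 Å at the product end of the path and a C2-C1 distance of 1.54 Å.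

Bond orders are Wiberg bond orders in the IAO basis, at B3LYP-D3(BJ)/def2-SVP. How far have the bonds come at the saddle point? The two forming bonds show C3-C8 with a bond order of 0.46 at the transition state and C2-C1 with a bond order of 0.22. In the diene skeleton the calculation finds C4-C5 with a bond order of 1.32, C2-C4 with a bond order of 1.61 and C5-C3 with a bond order of 1.44. The alkene bond of partner B comes in as C1-C8 with a bond order of 1.44. Turning to the motion through the saddle point, C3-C8 makes up 77% of the stretching of the two forming bonds in the imaginary mode, and C2-C1 makes up 23% of the stretching of the two forming bonds in the imaginary mode. In bond order, C3-C8 has made 46% of its change in bond order at the transition state, and C2-C1 has made 22% of its change in bond order. On average the two forming bonds stand at 34% of their change in bond order.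

Where the transition state stands on the path is the remaining question. The blind forecast that the transition state would be early holds: the transition state is early.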